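In `FC(F)(F)c1ccc([N:8]=[N+:9]=[N-:3])cc1.FC(F)C[C:1]#[CH:5]>>FC(F)C[c:1]1[n:3][n:9][n:8](-c2ccc(C(F)(F)F)cc2)[cH:5]1`, N8 of the azide carries an aryl ring, and that ring holds the trifluoromethyl group para to N8. N9 stands in the middle of the azide chain and N3 at its end. On the alkyne, C5 bears a hydrogen atom and C1 bears a methylene group, whose neighbour is the difluoromethyl group.

Which bonds must form? N8-C5 forms at the alkyne end that bears the hydrogen atom, and N3-C1 forms at the end that bears the methylene group. The product holds a five-membered ring, with the aryl group on a nitrogen atom and the difluoroethyl chain on a carbon atom. As drawn, from left to right, this step is a 1,3-dipolar cycloaddition of an azide to an alkyne.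

Where does the saddle point of this step come from? It and the minima on both sides were optimised at B3LYP-D3(BJ)/def2-SVP in the gas phase. Every other level that comes up is a single point on those geometries.

How high is the barrier at the geometry's own level? What follows is electronic energy at B3LYP-D3(BJ)/def2-SVP in the gas phase, with each barrier counted from the separated molecules, wherever nothing else is named. The step has a barrier that comes to 13.7 kcal/mol in electronic energy above the separated molecules at B3LYP-D3(BJ)/def2-SVP in the gas phase.

What do the other levels give for this saddle point? The next level brings a barrier that comes to 19.2 kcal/mol in electronic energy above the separated molecules at B3LYP/def2-SVP//B3LYP-D3(BJ)/def2-SVP in the gas phase. Another basis set brings a barrier that comes to 12.4 kcal/mol in electronic energy above the separated molecules at B3LYP-D3(BJ)/6-31G(d)//B3LYP-D3(BJ)/def2-SVP in the gas phase. Another functional and basis set bring a barrier that comes to 21.8 kcal/mol in electronic energy above the separated molecules at ωB97X-D/def2-TZVP//B3LYP-D3(BJ)/def2-SVP in the gas phase.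

What about the energy between the two sides of the reaction? The geometry's own level has a reaction energy that comes to -72.7 kcal/mol in electronic energy between the separate, relaxed molecules of the two sides at B3LYP-D3(BJ)/def2-SVP in the gas phase. The next level brings a reaction energy that comes to -66.9 kcal/mol in electronic energy between the separate, relaxed molecules of the two sides at B3LYP/def2-SVP//B3LYP-D3(BJ)/def2-SVP in the gas phase. Then comes a reaction energy that comes to -74.7 kcal/mol in electronic energy between the separate, relaxed molecules of the two sides at B3LYP-D3(BJ)/6-31G(d)//B3LYP-D3(BJ)/def2-SVP in the gas phase. The last of the four brings a reaction energy that comes to -71.3 kcal/mol in electronic energy between the separate, relaxed molecules of the two sides at ωB97X-D/def2-TZVP//B3LYP-D3(BJ)/def2-SVP in the gas phase.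

How far does each barrier lie from the one at the geometry's own level? Taking the levels in the same order, the opening case is this: in electronic energy in the gas phase, the change from B3LYP-D3(BJ)/def2-SVP to B3LYP/def2-SVP//B3LYP-D3(BJ)/def2-SVP raises the barrier, counted from the separated molecules, by 5.5 kcal/mol. For the second, in electronic energy in the gas phase, the change from B3LYP-D3(BJ)/def2-SVP to B3LYP-D3(BJ)/6-31G(d)//B3LYP-D3(BJ)/def2-SVP lowers the barrier, counted from the separated molecules, by 1.3 kcal/mol. For the third, in electronic energy in the gas phase, the change from B3LYP-D3(BJ)/def2-SVP to ωB97X-D/def2-TZVP//B3LYP-D3(BJ)/def2-SVP raises the barrier, counted from the separated molecules, by 8.1 kcal/mol.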